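`CO[c:4]1[cH:7][cH:6]o[cH:3]1.C[CH:5]=[O:8]>>CO[C:4]1=[CH:7][C@H:6]2O[C@@H:3]1[O:8][C@@H:5]2C`

`CO[c:4]1[cH:7][cH:6]o[cH:3]1.COC[CH:5]=[O:8]>>COC[C@H:5]1[C@H:6]2O[C@H:3]([C:4](OC)=[CH:7]2)[O:8]1`

The two reactions shown share their class: either one, taken from left to right as drawn, is a hetero-Diels-Alder reaction of a diene with a heterodienophile.

Both reactions start from one diene, a furan with a methoxy group on C4, whose ring oxygen joins C3 and C6. The other molecule on the left-hand side is an aldehyde, with C5 double-bonded to O8; the methyl member and the methoxymethyl member each have their own aldehyde. Each right-hand side is a single molecule, a bridged bicycle. Its bridgeheads are C3 and C6, linked by the former ring oxygen of the furan, by C4 and C7, and by O8 and C5. In both members, the right-hand side has two new bonds, C6-C5 and C3-O8. On the same side, C5-O8 drops to a single bond. C4-C3 drops to a single bond. C6-C7 drops to a single bond. C7-C4 rises to a double bond. The one changed group is the substituent on C5: a methyl group in the methyl member, a methoxymethyl group in the methoxymethyl member. On the left-hand side it stands on the aldehyde carbon. On the right-hand side it stands on that same atom, a ring carbon bonded to O8 and C6. On both sides, the group therefore sits directly on an atom whose bonds change.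

A reaction energy is, for both members, the difference between the separate, relaxed molecules of the two sides, left-hand side subtracted from right-hand side; only the level changes; the reaction energies stay electronic and in the gas phase; the four numbers rest on the structures optimised at B3LYP-D3(BJ)/def2-SVP; a difference of 1.0 kcal/mol or less is too close to call; above that, the lower reaction energy is the more negative or less positive one.

Taken at B3LYP-D3(BJ)/def2-SVP, the reaction energy is 0.8 kcal/mol in the methyl member's case and -2.6 kcal/mol in the methoxymethyl member's; the two differ by 3.4 kcal/mol, with the methoxymethyl member the lower.

At B3LYP-D3(BJ)/def2-TZVP the methyl member shows a reaction energy of 4.9 kcal/mol, the methoxymethyl member one of 1.6 kcal/mol; the difference comes to 3.3 kcal/mol, and the lower value belongs to the methoxymethyl member.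

The difference, the methoxymethyl member's reaction energy less the methyl member's, is itself a reaction energy: that of a formal exchange, the methoxymethyl member's reaction run forwards and the methyl member's run backwards.

Between B3LYP-D3(BJ)/def2-SVP and B3LYP-D3(BJ)/def2-TZVP the shifts in reaction energy are +4.1 kcal/mol for the methyl member, +4.2 kcal/mol for the methoxymethyl member; the difference reads -3.4 kcal/mol at B3LYP-D3(BJ)/def2-SVP and -3.3 kcal/mol at B3LYP-D3(BJ)/def2-TZVP and so changes by 0.1 kcal/mol.

For 527 pairs from 530 reactions of the class, a reaction energy shifts by 6.7 kcal/mol in the median, a difference by 0.4 kcal/mol (sizes only); eight in ten differences change by 1.0 kcal/mol at most; a lower member can be named at B3LYP-D3(BJ)/def2-SVP in 381 pairs: at B3LYP-D3(BJ)/def2-TZVP the same member is lower in 360, the other in 2, and the call is too close in 19; that count includes this pair.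

Looking ahead to the next pair of this class, no correction is applied: the difference at B3LYP-D3(BJ)/def2-SVP is taken over at B3LYP-D3(BJ)/def2-TZVP, and eight times out of ten that misses by 1.0 kcal/mol or less; of the 381 ranked pairs the ranking survives in 360; the 0.4 kcal/mol of a difference compares with 6.7 kcal/mol for a reaction energy on its own: at least double; the counts compare one setting with the other and give no verdict on either level.

In this pair the difference changes by 0.1 kcal/mol, within the rule's 1.0 kcal/mol; at B3LYP-D3(BJ)/def2-SVP as at B3LYP-D3(BJ)/def2-TZVP, the lower reaction energy belongs to the methoxymethyl member.

How often such an estimate holds was counted on some computed cases of the class; for further cases it may hold less often.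

With the geometries unchanged, a better level, ωB97M-V/def2-TZVP, gives reaction energies of -3.6 kcal/mol for the methyl member and -7.1 kcal/mol for the methoxymethyl member. In electronic energy each step is therefore downhill, not uphill.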